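`COC(OC)[CH2:8][C:7](=O)[N:5]=[N+:9]=[N-:1]`

A: Start with the bonds. C8-N5 forms, C8-C7 breaks and N5-N9 breaks. C7-N5 rises to a double bond, and N9-N1 stands as a triple bond in the small product, `N#N`.

B: Then walk me through the atoms of the reactant.

A: It is `COC(OC)[CH2:8][C:7](=O)[N:5]=[N+:9]=[N-:1]`. C8 is a methylene carbon bonded to C7 and to the carbon with the two methoxy groups. C7 carries the carbonyl oxygen and N5. N5 is bonded to N9, and N9 to N1, which makes up the azide group.

B: And the other side of the arrow?

A: The main product is `COC(OC)[CH2:8][N:5]=[C:7]=O`. C8 now has N5 as its neighbour in place of C7. The oxygen stays on C7, and the carbon with the two methoxy groups keeps its bond to C8.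

B: What about N5?

A: N5 has two neighbours on each side of the arrow: C7 and N9 in the reactant, C7 and C8 in the product.

B: Do we have a name for this?

A: The step drawn here, read from left to right, is a Curtius rearrangement.

B: What is open, then?

A: Three questions. How high is the barrier? Where on the path does the transition state lie? And do the bonds change together or one after the other?

B: Fix the conventions first.

A: Unless something else is named, an energy here is an electronic energy at B3LYP-D3(BJ)/def2-SVP in the gas phase, and a barrier is counted from the minimum at the reactant end of the path. Bond orders are Wiberg bond orders in the IAO basis.

B: Good. How high is it?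

A: The calculation gives a 35.9 kcal/mol barrier in electronic energy above the minimum at the reactant end of the path at B3LYP-D3(BJ)/def2-SVP in the gas phase. Right beside it stands a 27.6 kcal/mol barrier in electronic energy above the minimum at the reactant end of the path at ωB97M-V/def2-TZVP//B3LYP-D3(BJ)/def2-SVP in the gas phase.

B: Where is the saddle point?

A: The transition state lies at 26% of the stretch of the path in which the bonds change. Judged by how far the bond changes have come, the transition state is early.

B: Which of the breaking and forming bonds has come furthest there?

A: At the transition state, C8-N5 is less advanced than N5-N9, and at the transition state, C8-C7 is less advanced than N5-N9.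

B: Further along the stretch, what do the three bonds around C8 and N5 look like?

A: Take the point where C8 is still in contact with both C7 and N5: at 49% of the stretch of the path in which the bonds change the electronic energy at B3LYP-D3(BJ)/def2-SVP in the gas phase is 25.7 kcal/mol above the minimum at the reactant end of the path, with C8-N5 at 1.96 Å (bond order 0.45), C8-C7 at 1.73 Å (0.49), N5-N9 at 2.18 Å (0.09).

B: Now the sequence. Together, or one after the other?

A: Along the path the bonds change in one stage. Along the path C8-N5 lags behind N5-N9, and along the path N5-N9 changes before C8-C7.

B: And what is there to look at towards the far edge of the stretch?

A: The same three bonds, with C8 and N5 as the atoms to watch: at 98% of the stretch of the path in which the bonds change the electronic energy at B3LYP-D3(BJ)/def2-SVP in the gas phase is 21.0 kcal/mol below the minimum at the reactant end of the path, with C8-N5 at 1.51 Å (bond order 0.90), C8-C7 at 2.10 Å (0.06), N5-N9 at 2.72 Å (0.01). Note that the point at 98% of that stretch is not the path's end: its energy stands 26.3 kcal/mol above the minimum at the product end of the path. For the step, the calculation finds a reaction energy of -47.3 kcal/mol in electronic energy between the minima at the two ends of the path at B3LYP-D3(BJ)/def2-SVP in the gas phase. B3LYP-D3(BJ)/def2-SVP puts this step's reaction energy too high: on the same geometries ωB97M-V/def2-TZVP gives -54.8 kcal/mol.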